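What did the forecaster have to go on? Only the drawn structures, the list of bonds that change, and the setting of the calculation. No length, no bond order and no energy was in view.

What do the structures show? The reactants are `CC` and `NN(N)NC(=O)O`, and the products are `CCC(=O)O` and `NN(N)N`. With labels the step reads `C[CH3:2].NN(N)[NH:4][C:1](=O)O>>C[CH2:2][C:1](=O)O.NN(N)[NH2:4]`. C2 is a carbon of ethane and carries H2. C1 is the carboxyl carbon, bonded to N4 of the nitrogen chain. Between reactants and products C2-C1 forms and N4-H2 forms, while C2-H2 breaks and C1-N4 breaks. The four reacting atoms form a ring of four atoms at the transition state.

How high would the barrier be? The forecaster reasoned that the hydrogen sits on an unactivated alkane carbon in a strong, unpolarised bond. It thought that N4 would be a reluctant acceptor for H2. The forecaster argued that the hydroxyl group and donation from N4 should damp the electrophilic character of C1. It expected the nitrogen chain to give N4 no compensating help. The forecaster judged that the bonds made and the bonds lost should roughly balance in energy. With that lack of driving force and a tight four-membered arrangement, a very costly step was expected.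

Where would the transition state sit? The forecaster reasoned that a balanced reaction with four partial bonds developing jointly should give a central transition state. It expected the new carbon-carbon contact to be long, since it thought that such bonds become bonding only at close range. It pictured H2 roughly equidistant between C2 and N4.

The saddle point and the energies are the RGD1 data set's: electronic energies at B3LYP-D3/TZVP in the gas phase, each side as the set optimised it, each molecule on its own. The set assigned the saddle point to this reaction with a trained classifier and reports no path followed from it at a DFT level. Bond orders (Wiberg, IAO basis) and IAO charges are ours, at B3LYP-D3(BJ)/def2-SVP on the set's geometries.

How long are the two forming bonds at the saddle point? The optimised structure has C2-C1 at 2.10 Å at the transition state. On this carbon-carbon distance: the forecast of 2.10 Å for C2-C1 was exactly right, which counts as a hit. The hydrogen's new bond comes out as N4-H2 at 1.23 Å. The forecast of 1.35 Å for N4-H2 was 0.12 Å too long, which counts as a hit.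

What of the two breaking bonds? The same geometry shows C2-H2 at 1.49 Å and C1-N4 at 1.57 Å. In bond orders, the bond order of C1-N4 at the transition state, 0.77, is larger than that of C2-H2, 0.29.

How far has each bond come? For the forming pair, C2-C1 has made 40% of its change in bond order at the transition state, and N4-H2 has made 53% of its change in bond order. For the breaking pair, C2-H2 has made 70% of its change in bond order, and C1-N4 has made 34% of its change in bond order. C2-H2 is further along than C2-C1 at the transition state. On average the four forming and breaking bonds stand at 49% of their change in bond order at the transition state. As to the position of the saddle point, the blind forecast that the transition state would be central holds: this is a central transition state.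

How do the two sides compare in energy? The calculation finds a 13.1 kcal/mol reaction energy. At this level, with each molecule on its own, the step lies uphill of the rough balance that the forecaster expected. The back reaction faces a reverse barrier of 70.0 kcal/mol above the separate products.

And the climb in the forward direction? It comes out as a barrier of 83.1 kcal/mol above the separate reactants. Against that number, the blind forecast of 72.0 kcal/mol for the barrier was 11.1 kcal/mol too low.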